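`FC(F)(F)[C:7]#[N+:2][O-:4].C[C:1](C)=[CH:5]C=O>>C[C:1]1(C)[O:4][N:2]=[C:7](C(F)(F)F)[C@@H:5]1C=O`

`FC(F)(F)[C:7]#[N+:2][O-:4].C[C:1](C)=[CH:5]Cl>>C[C:1]1(C)[O:4][N:2]=[C:7](C(F)(F)F)[C@H:5]1Cl`

As drawn, from left to right, either reaction is a 1,3-dipolar cycloaddition of a nitrile oxide to an alkene.

Same in both: the nitrile oxide, a chain of C7, N2 and O4 with a trifluoromethyl group on C7, a formal plus charge on N2 and a formal minus charge on O4. The alkene frame is shared as well: C1 carries two methyl groups and is double-bonded to C5, and C5 carries one hydrogen. Two new bonds form in each reaction, C7-C5 and O4-C1. No bond breaks as drawn. C5-C1 drops to a single bond. C7-N2 is drawn triple in the nitrile oxide and double in the product. The one change is the remaining substituent on C5: the formyl member has a formyl group there, the chloro member a chlorine atom. The changed group therefore sits directly on an atom that gains a bond. Each product is a five-membered ring, running from C1 to O4, N2, C7 and C5 and back to C1. It has two methyl groups on C1, the trifluoromethyl group on C7, and a hydrogen and the changed group on C5, which is drawn with a defined configuration.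

The energies at both levels rest on the geometries optimised at B3LYP-D3(BJ)/def2-SVP; no lower barrier is named where the two lie within 1.0 kcal/mol; all barriers here are electronic energies in the gas phase; the zero of both barriers is the separated molecules.

At B3LYP/def2-SVP, the formyl member has a barrier of 14.6 kcal/mol and the chloro member one of 15.6 kcal/mol, a gap of 1.0 kcal/mol: too close to call.

At B3LYP-D3(BJ)/def2-SVP the calculation gives 6.9 kcal/mol for the formyl member and 8.0 kcal/mol for the chloro member: the two lie 1.1 kcal/mol apart, and the formyl member has the lower barrier.

With the change of level the formyl member's barrier moves by -7.7 kcal/mol and the chloro member's by -7.6 kcal/mol: the gap (the chloro member's barrier less the formyl member's) goes from +1.0 kcal/mol to +1.1 kcal/mol and so moves by 0.1 kcal/mol.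

Over 781 counted pairs, made of 884 reactions of this class, 7.6 kcal/mol is the median size of a barrier's move and 0.5 kcal/mol that of a gap's; eight of ten gaps move by 1.2 kcal/mol or less; where the gap is called at B3LYP/def2-SVP, in 420 pairs, the order holds at B3LYP-D3(BJ)/def2-SVP in 353, turns in 8 and is too close to call in 59; this pair is among those counted.

As for a further pair of this class, what the gap is at B3LYP/def2-SVP serves as the estimate at B3LYP-D3(BJ)/def2-SVP, and eight of ten stay within 1.2 kcal/mol of that; against a gap's 0.5 kcal/mol, a barrier's own median move is 7.6 kcal/mol: twice as much or more; none of these numbers says how accurate either level is.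

This pair's own move of the gap, 0.1 kcal/mol, lies within the 1.2 kcal/mol that covers eight cases of ten; at B3LYP/def2-SVP the two are too close to call; at B3LYP-D3(BJ)/def2-SVP the formyl member has the lower barrier.

How often such an estimate holds was counted on some computed cases of the class; for further cases it may hold less often.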